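A: Where does the barrier of this step stand among its like, and what do I allow for on a next one?

B: Begin with the groups on the reacting atoms in `C[C-:6]=[N+:3]=[C:8](C)N.O[CH3:9]>>C/[C:6](=[N:3]/[CH:8](C)N)[CH2:9]O`. This step is classed by the bonds that change in it: a carbon-carbon bond forms, a carbon-hydrogen bond forms, a carbon-hydrogen bond breaks and a carbon-nitrogen double bond becomes a single bond; the other members are steps that start from two molecules, taken from a public data set and computed anew, that share this pattern. The class takes in which changing bonds share an atom and leaves out all else in a structure; in size the members go up to 10 non-hydrogen atoms.

One molecule is an open chain of three atoms, C6, N3 and C8, joined by two double bonds. C6 bears a methyl group and a formal negative charge, N3 in the middle bears a formal positive charge, and C8 bears a methyl group and an amino group. The other molecule is methanol: its carbon, C9, bears the hydroxyl group, and H9 is one of the three hydrogens on that carbon. C9-C6 forms between the carbon of methanol and the negatively charged end of the chain, C9-H9 breaks, C8-H9 forms at the other end of the chain, and C8-N3 drops to a single bond. In the product no atom carries a formal charge: C6 now bears a hydroxymethyl group beside its methyl group, and C8 now bears the former H9 and is singly bound to N3.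

On geometries from B3LYP-D3(BJ)/def2-SVP throughout: electronic energies in the gas phase, with barriers from the separated molecules. This step's barrier reads 38.2 kcal/mol at B3LYP/def2-SVP and 33.1 kcal/mol at B3LYP-D3(BJ)/def2-SVP, a move by -5.1 kcal/mol. Eight of ten of the 78 steps of its class computed alike show a move between -7.5 kcal/mol and -4.2 kcal/mol, with a median of -5.6 kcal/mol: this step lies inside that span. What to allow for on a next step of this class computed alike: 1.9 kcal/mol around the barrier at B3LYP/def2-SVP with the class's median added, as in eight of ten or more of these steps. If nothing is added, this step's barrier at B3LYP/def2-SVP is 5.1 kcal/mol off the one at B3LYP-D3(BJ)/def2-SVP; adding the median gives 32.6 kcal/mol and leaves 0.5 kcal/mol: within the allowance. This step is one of the 78 steps counted.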